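`[cH:7]1[cH:5][cH:6][n:1][n:10][cH:9]1.CS/[CH:4]=[CH:8]/C>>CS[C@@H:4]1[C@@H:9]2[CH:7]=[CH:5][C@@H:6]([N:1]=[N:10]2)[C@H:8]1C`

`[cH:7]1[cH:5][cH:6][n:1][n:10][cH:9]1.C/[CH:8]=[CH:4]/C>>C[C@H:8]1[C@@H:6]2[CH:5]=[CH:7][C@@H:9]([N:10]=[N:1]2)[C@@H:4]1C`

As drawn, from left to right, either reaction is a Diels-Alder reaction of an azine with an alkene or allene.

One group differs between the two structures: C4 carries a methylthio group in the methylthio member and a methyl group in the methyl member. Note to self, the ring partner in both is pyridazine, a six-membered ring running C7, C5, C6, N1, N10, C9, with the two nitrogens adjacent. The other partner is a trans alkene, its double bond between C4 and C8, with a methyl group on C8 in both members. Two bonds form in both: C6-C8 and C9-C4. The alkene thus spans the ring across C6 and C9, the two ring carbons bonded to nitrogen. No bond breaks. C8-C4 drops to a single bond. In the ring, N1-N10 and C7-C5 rise to double bonds, while C6-N1, N10-C9, C5-C6 and C7-C9 drop to single bonds. The varied group stands directly on a reacting atom: C4 is the alkene carbon that gains the new bond to C9. Each product is a bicycle with bridgeheads C6 and C9 and three two-atom bridges: N1 and N10, doubly bonded; C5 and C7, doubly bonded; and C8 and C4, singly bonded, with the methyl group on C8 and the varied group on C4.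

Either member's barrier starts from the separated molecules; two barriers that lie 1.0 kcal/mol or less apart count as too close to call; the kind of energy and the level stay the same throughout: electronic energy, at B3LYP-D3(BJ)/def2-SVP; each structure is the one optimised in the gas phase, and the solvent model is laid on it by a single point.

The barriers in the gas phase are 26.0 kcal/mol for the methylthio member and 24.2 kcal/mol for the methyl member: the methyl member has the lower one, by 1.8 kcal/mol.

The methylthio member comes to a barrier of 27.5 kcal/mol in a conductor-like polarizable continuum model of acetonitrile, the methyl member to one of 25.5 kcal/mol; the methyl member's is the lower by 2.0 kcal/mol.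

The barriers move by +1.5 kcal/mol for the methylthio member and by +1.3 kcal/mol for the methyl member between the gas phase and the conductor-like model of acetonitrile; the gap, the methyl member's barrier less the methylthio member's, goes from -1.8 kcal/mol to -2.0 kcal/mol: a move of 0.2 kcal/mol.

With 406 pairs of 314 reactions of this class counted, a barrier's move has a median size of 1.1 kcal/mol, a gap's move one of 0.7 kcal/mol, and eight of ten gaps move by no more than 1.4 kcal/mol; the order that is called in the gas phase, in 254 pairs, stands in the conductor-like model of acetonitrile in 192, is turned round in 5 and is too close to call in 57; the count holds this pair too.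

Should a further pair of this class come up, the gap in the conductor-like model of acetonitrile is usually found within 1.4 kcal/mol of the gap in the gas phase; the barriers themselves move somewhat further: 1.1 kcal/mol in the median against 0.7 kcal/mol, less than twice as far; these numbers are on the change of medium alone, not on how true the continuum model is.

Here the gap moves by 0.2 kcal/mol and so lies within the 1.4 kcal/mol that eight of ten keep; the pair's order holds: the methyl member has the lower barrier in the gas phase and in the conductor-like model of acetonitrile.

How often such an estimate holds was counted on some computed cases of the class; for further cases it may hold less often.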